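`F/[CH:6]=[CH:8]/CCC/[CH:7]=[C:1](\Cl)[CH:5]=[CH2:3]`

Chlorine sits on C1, fluorine sits on C6, and a chain of three methylene groups joins C7 to C8, as the drawing shows: `F/[CH:6]=[CH:8]/CCC/[CH:7]=[C:1](\Cl)[CH:5]=[CH2:3]>>F[C@@H:6]1[CH2:3][CH:5]=[C:1](Cl)[C@@H:7]2CCC[C@H:8]21`. C3 is a methylene end, doubly bonded to C5. C7 is doubly bonded to C1, and C6 is doubly bonded to C8. Two bonds form, C3-C6 and C7-C8. C5-C1 rises to a double bond, while C3-C5, C1-C7 and C6-C8 each drop to a single bond. The product as drawn carries a six-membered ring fused to a five-membered ring.

The step drawn here, read from left to right, is an intramolecular Diels-Alder reaction.

What could one foresee from this drawing alone? The forecaster reasoned that fluorine and chlorine would make a poor electronic match, and it judged that the barrier should be that of an unactivated cycloaddition. It thought the tether would take away some of the cost of bringing the partners together. It also expected the tether to have to twist on the way to a trans ring fusion. The forecaster pictured the tether holding C8 close to C7, and it expected C3 to have to reach across to C6. On those grounds C7-C8 should change before C3-C6. The forecaster expected a single passage over one transition state with no intermediate, and it expected that transition state to lie midway between reactant and product.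

Now to the calculation. Unless something else is named, barriers are counted from the minimum at the reactant end of the path and given in electronic energy, in the gas phase, at B3LYP-D3(BJ)/def2-SVP. By bond order is meant the Wiberg bond order in the IAO basis.

What do C3-C6 and C7-C8 measure near the start of the stretch? Once 4% of the stretch of the path in which the bonds change lies behind, the electronic energy at B3LYP-D3(BJ)/def2-SVP in the gas phase has come to 15.8 kcal/mol above the minimum at the reactant end of the path; C3-C6 measures 2.67 Å (bond order 0.06), C7-C8 measures 2.56 Å (0.07).

Where does the transition state lie? The transition state comes at 42% of the stretch of the path in which the bonds change. The blind forecast that the transition state would be central does not hold: the two forming bonds have made 35% of their change in bond order at the transition state, on average: by that measure (under 40% early, over 60% late) it is early; where it lies on the way, in per cent of the stretch, is another measure.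

Does C7-C8 really run ahead of C3-C6? The blind forecast that C7-C8 would change before C3-C6 along the path does not hold: along the path C3-C6 and C7-C8 change together. Which of the two stands further along at the transition state? C3-C6 and C7-C8 are about equally far along at the transition state. And where is each one half changed? C3-C6 is half changed at 52% of the stretch of the path in which the bonds change, and C7-C8 is half changed at 52% of that stretch. The blind forecast that the path would run in one stage holds: along the path the bonds change in one stage.

How high is the transition state over the reactant? The calculation gives a barrier that comes to 28.8 kcal/mol above the minimum at the reactant end of the path, in electronic energy at ωB97M-V/def2-TZVP//B3LYP-D3(BJ)/def2-SVP in the gas phase. Beside it stands a barrier that comes to 25.4 kcal/mol above the minimum at the reactant end of the path, in electronic energy at B3LYP-D3(BJ)/def2-SVP in the gas phase. The blind forecast of 27.0 kcal/mol for the barrier in electronic energy above the minimum at the reactant end of the path at B3LYP-D3(BJ)/def2-SVP in the gas phase was 1.6 kcal/mol too high, which counts as a hit.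

What remains of the distances in C3-C6 and C7-C8 at the far side of the stretch? Once 98% of the stretch of the path in which the bonds change lies behind, the electronic energy at B3LYP-D3(BJ)/def2-SVP in the gas phase has come to 18.5 kcal/mol below the minimum at the reactant end of the path; C3-C6 measures 1.66 Å (bond order 0.94), C7-C8 measures 1.68 Å (0.91).

The point at 98% of that stretch is not the path's end: its energy stands 17.8 kcal/mol above the minimum at the product end of the path. The step as a whole has a reaction energy that comes to -36.3 kcal/mol between the minima at the two ends of the path, in electronic energy at B3LYP-D3(BJ)/def2-SVP in the gas phase.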